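The forecaster could see the structures, the bonds that change, the level and the medium; the numbers of the calculation stayed hidden from it. The step as drawn is `Cl/[CH:6]=[CH:5]/[CH:2]=[CH:8]/COC[CH:9]=[CH2:3]>>Cl[C@H:6]1[CH2:3][C@H:9]2COC[C@H:8]2[CH:2]=[CH:5]1`.

As drawn, from left to right, this step is an intramolecular Diels-Alder reaction.

What can be read off the drawing? C6 carries the chlorine. C5-C6 and C8-C2 are the two conjugated double bonds, and C9-C3 is the double bond of the vinyl end. A chain of a methylene, the ether oxygen and a second methylene links C8 to C9. The new bonds C8-C9 and C6-C3 form, C2-C5 rises to a double bond, and C5-C6, C8-C2 and C9-C3 each drop to a single bond. The product `Cl[C@@H]1C=C[C@@H]2COC[C@@H]2C1` holds a six-membered ring fused to a five-membered ring that contains the oxygen.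

What would somebody expect from this alone? The forecaster judged neither partner to be strongly activated. It reasoned that a plain terminal alkene and a weak perturbation from the chlorine would leave the electronic bias small. It expected the closing of the five-membered ring and the bending of the ether chain to push the barrier above that of a fully activated case.

The forecaster reasoned that the chain would hold C8 and C9 near each other. C8-C9 should then be the shorter forming bond at the transition state. C6-C3 should be the longer one, with a less constrained methylene end and a chlorine expected to slow its closure. The forecaster concluded that the transition state would be central. It pictured both distances between those of separated fragments and a single bond.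

What does the saddle point look like? The optimised structure has a single imaginary frequency of 498i cm-1, and the path has a single stage. For the first of the forming bonds, the calculation has a C8-C9 distance of 2.27 Å at the transition state. The forecast of 2.15 Å for C8-C9 was 0.12 Å too short, which counts as a hit. Next comes a C6-C3 distance of 2.22 Å. The forecast of 2.35 Å for C6-C3 was 0.13 Å too long, which counts as a hit. C8-C9 at the transition state, 2.27 Å, is longer than C6-C3, 2.22 Å. The closed ring has a C8-C9 distance of 1.55 Å at the product end of the path and a C6-C3 distance of 1.52 Å.

How far has the change gone at that point? By bond order is meant the Wiberg bond order in the IAO basis, by charge the IAO charge, at B3LYP-D3(BJ)/def2-SVP. The two new bonds stand at a bond order of 0.32 for C8-C9 at the transition state and a bond order of 0.37 for C6-C3. Along the conjugated chain the computed values are a bond order of 1.39 for C2-C5, a bond order of 1.49 for C8-C2 and a bond order of 1.46 for C5-C6. The vinyl end shows a bond order of 1.53 for C9-C3. On average the two forming bonds stand at 34% of their change in bond order. The calculation assigns a synchronicity of 0.94 at the transition state. At the transition state, C6-C3 and C8-C9 are about equally far along. The blind forecast that the transition state would be central does not hold: the transition state is early.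

How high is the climb? Unless something else is named, an energy here is an electronic energy at B3LYP-D3(BJ)/def2-TZVP on geometries from B3LYP-D3(BJ)/def2-SVP in the gas phase and a barrier is counted from the minimum at the reactant end of the path. The ring closure comes with a -35.6 kcal/mol reaction energy at B3LYP-D3(BJ)/def2-TZVP//B3LYP-D3(BJ)/def2-SVP in the gas phase, in electronic energy, between the minima at the two ends of the path. The barrier in electronic energy above the minimum at the reactant end of the path in the gas phase, always with the saddle point and the minima on both sides as optimised at B3LYP-D3(BJ)/def2-SVP, comes to 16.9 kcal/mol at B3LYP-D3(BJ)/def2-SVP, 19.9 kcal/mol at M06-2X/6-311+G(d,p), 22.3 kcal/mol at ωB97X-D/6-311+G(d,p), 21.2 kcal/mol at ωB97X-D/def2-SVP and 19.0 kcal/mol at B3LYP-D3(BJ)/def2-TZVP. The blind forecast of 26.0 kcal/mol for the barrier in electronic energy above the minimum at the reactant end of the path at B3LYP-D3(BJ)/def2-TZVP//B3LYP-D3(BJ)/def2-SVP in the gas phase was 7.0 kcal/mol too high. On the same geometries the more reliable ωB97M-V/def2-TZVP gives this step a barrier of 21.7 kcal/mol and a reaction energy of -44.3 kcal/mol.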